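Two bonds to settle in `Cc1ccc([C@@H:9]([CH:3]=[CH2:2])[O:8][C:5](C(F)(F)F)=[NH:1])cc1>>Cc1ccc(/[CH:9]=[CH:3]\[CH2:2][NH:1][C:5](C(F)(F)F)=[O:8])cc1`: N1-C2 has to form and O8-C9 has to break. The step drawn here, read from left to right, is a [3,3]-sigmatropic rearrangement of an allylic imidate to an amide (the Overman type).

I take the left side. C9 carries the methylphenyl ring, the vinyl group made of C3 and C2, and O8. O8 links C9 to C5. C5 carries the trifluoromethyl group and a double bond to N1. N1 bears one hydrogen. I trace the chain from end to end: N1, C5, O8, C9, C3, C2. That is six atoms, and N1 and C2 stand at its two ends.

Now the right side. N1 is bonded to C2, and O8 is bonded to C5 alone. I go through what else differs. N1-C5 drops to a single bond. C5-O8 rises to a double bond. C3-C2 drops to a single bond. C9-C3 rises to a double bond. So the carbon double bond now joins C9 to C3, and C2 has become a methylene group attached to N1. C5 keeps the trifluoromethyl group on both sides, and the methylphenyl ring stays on C9. At the transition state the reacting atoms form a ring of six atoms, in a chair.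

I have the map. Now the path, and I fix the terms for it. Bond orders are Wiberg bond orders in the IAO basis and charges are IAO charges. Energies are given in electronic energy at B3LYP-D3(BJ)/def2-SVP in the gas phase and a barrier is counted from the minimum at the reactant end of the path, unless something else is named.

I look at N1 and C2, then at O8 and C9. 4% into the stretch of the path in which the bonds change, the electronic energy at B3LYP-D3(BJ)/def2-SVP in the gas phase stands at 18.0 kcal/mol above the minimum at the reactant end of the path; N1-C2 is 2.67 Å long (bond order 0.03), O8-C9 is 1.57 Å long (0.77).

Do N1-C2 and O8-C9 change together or one after the other? Along the path N1-C2 lags behind O8-C9. At what point has each made half of its change? O8-C9 has made half of its change by 31% of the stretch of the path in which the bonds change, and N1-C2 has made half of its change by 63% of that stretch. Along the path the bonds change in one stage.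

Where does the transition state lie? The transition state is reached at 42% of the stretch of the path in which the bonds change. The climb comes out as a barrier that comes to 28.0 kcal/mol above the minimum at the reactant end of the path, in electronic energy at B3LYP-D3(BJ)/def2-SVP in the gas phase. Beside it stands a barrier that comes to 35.2 kcal/mol above the minimum at the reactant end of the path, in electronic energy at ωB97M-V/def2-TZVP//B3LYP-D3(BJ)/def2-SVP in the gas phase.

I go back to N1 and C2, and to O8 and C9. 42% into the stretch of the path in which the bonds change, the electronic energy at B3LYP-D3(BJ)/def2-SVP in the gas phase stands at 28.0 kcal/mol above the minimum at the reactant end of the path; N1-C2 is 2.34 Å long (bond order 0.23), O8-C9 is 2.07 Å long (0.30). The point at 42% of that stretch is not the path's end: its energy stands 50.4 kcal/mol above the minimum at the product end of the path. The step has a -22.4 kcal/mol reaction energy between the minima at the two ends of the path, in electronic energy at B3LYP-D3(BJ)/def2-SVP in the gas phase.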